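`[CH:9]#[N+:4][O-:1].C[C:7]1=[CH:8]C1>>C[C@@:7]12C[C@@H:8]1[O:1][N:4]=[CH:9]2`

`Br[C:9]#[N+:4][O-:1].C[C:7]1=[CH:8]C1>>C[C@:7]12C[C@H:8]1[O:1][N:4]=[C:9]2Br`

Read from left to right, both reactions drawn here are of one class: each is a 1,3-dipolar cycloaddition of a nitrile oxide to an alkene.

Same in both: the alkene partner, methylcyclopropene, a three-membered ring with a double bond between C7 and C8, a methyl group on C7 and a hydrogen on C8. Also the same is the nitrile oxide unit: C9 triple-bonded to N4, N4 formally positive, O1 formally negative. In the hydrogen member and the bromo member alike, two bonds form: C9-C7 and O1-C8. C7-C8 drops to a single bond and C9-N4 drops to a double bond. Nothing breaks as drawn. The one changed group sits on C9: a hydrogen atom in the hydrogen member, a bromine atom in the bromo member. So the change is right on a reacting atom, the one that gains the new bond to C7. Each product is a bicycle: a five-membered ring of C7, C8, O1, N4 and C9 fused to the three-membered ring along C7-C8, with the methyl group still on C7.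

No lower barrier is named where the two lie within 1.0 kcal/mol; the energies at both levels rest on the geometries optimised at B3LYP-D3(BJ)/def2-SVP; either member's barrier starts from the separated molecules; the barriers are told in electronic energy, in the gas phase.

At B3LYP-D3(BJ)/def2-SVP the calculation gives 9.4 kcal/mol for the hydrogen member and 4.7 kcal/mol for the bromo member: the bromo member has the lower one, by 4.7 kcal/mol.

At ωB97M-V/def2-TZVP the barrier is 13.4 kcal/mol for the hydrogen member and 9.3 kcal/mol for the bromo member: the bromo member has the lower one, by 4.1 kcal/mol.

The change from B3LYP-D3(BJ)/def2-SVP to ωB97M-V/def2-TZVP moves the hydrogen member's barrier by +4.0 kcal/mol and the bromo member's by +4.6 kcal/mol; the gap, the bromo member's barrier less the hydrogen member's, goes from -4.7 kcal/mol to -4.1 kcal/mol: a move of 0.6 kcal/mol.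

With 781 pairs of 884 reactions of this class counted, the median size of a barrier's move is 4.8 kcal/mol, that of a gap's move 0.3 kcal/mol; 0.6 kcal/mol or less holds for eight of ten gaps; where the gap is called at B3LYP-D3(BJ)/def2-SVP, in 445 pairs, the order holds at ωB97M-V/def2-TZVP in 409, turns in none and is too close to call in 36; this pair is among those counted.

For a further pair of this class, take the gap at B3LYP-D3(BJ)/def2-SVP as the estimate of the gap at ωB97M-V/def2-TZVP, usually to within 0.6 kcal/mol; a barrier by itself moves by 4.8 kcal/mol in the median, at least twice as far as a gap (0.3 kcal/mol); none of these numbers says how accurate either level is.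

Worked on this pair: a move of 0.6 kcal/mol, within the 0.6 kcal/mol that eight of ten keep; the pair's order holds: the bromo member has the lower barrier at B3LYP-D3(BJ)/def2-SVP and at ωB97M-V/def2-TZVP.

How often such an estimate holds was counted on some computed cases of the class; for further cases it may hold less often.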